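`c1ccc([C:5]2(c3ccccn3)[N:6]=[N:3][CH2:4][S:7]2)nc1`

Two pyridyl groups sit on C5, each joined through the ring carbon next to its nitrogen, and C5 is also the atom of the five-membered ring in `c1ccc([C:5]2(c3ccccn3)[N:6]=[N:3][CH2:4][S:7]2)nc1` that is bonded to both N6 and S7. The other carbon of that ring, C4, is a methylene group lying between N3 and S7. N6 and N3 are the two adjacent ring nitrogens, N6 on C5 and N3 on C4. The step as drawn is `c1ccc([C:5]2(c3ccccn3)[N:6]=[N:3][CH2:4][S:7]2)nc1>>c1ccc([C-:5](c2ccccn2)[S+:7]=[CH2:4])nc1.[N:6]#[N:3]`. The step drawn here, read from left to right, is a loss of dinitrogen from a 2,5-dihydro-1,3,4-thiadiazole to a reactive thiocarbonyl ylide, which goes on to a thiirane in the Barton-Kellogg olefination.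

On the left stands one neutral molecule, with no formal charge on any atom. On the right stand two molecules. One is dinitrogen, made of N3 and N6; the other, `[CH2:4]=[S+:7][C-:5](c1ccccn1)c1ccccn1`, is the ylide, an open chain running through C5, S7 and C4. Two bonds break: C4-N3 and N6-C5. These are the two ring bonds that tie the nitrogen pair to carbon, and their loss opens the ring on both sides of that pair. No bond on the product side joins two atoms that were unbonded in the reactant. N3-N6, a double bond in the ring, is a triple bond in dinitrogen. C4-S7, a single bond in the ring, rises to a double bond, which makes C4 a methylene end on sulfur. In the ylide S7 carries a formal positive charge and C5 a formal negative charge, and the molecule as a whole is neutral. The negative charge as drawn stands on the carbon that bears both pyridyl groups, directly bonded to the positive sulfur.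

In this class one molecule becomes two; everything here is at B3LYP-D3(BJ)/def2-SVP in the gas phase, the geometries and harmonic frequencies too; both reaction energies are taken between the separate, relaxed molecules of the two sides, the reactant side's energy being taken off the product side's. This step's reaction energy: 0.9 kcal/mol in electronic energy, -3.6 kcal/mol with zero-point energy; the correction is -4.5 kcal/mol. The correction is a change in zero-point energy, the energy that every vibration keeps even at absolute zero: two molecules made from one have fewer vibrations together than the one had. Leaving the class aside and counting all 8,144 computed steps in which one molecule becomes two, none larger than 24 non-hydrogen atoms, around a median of -3.8 kcal/mol, four in five of the corrections lie from -5.0 kcal/mol to -2.4 kcal/mol; without a class to go by, the estimate is the electronic reaction energy less 3.8 kcal/mol, give or take 1.4 kcal/mol. Within the class, over 31 counted steps, the correction has its median at -4.5 kcal/mol; -5.0 kcal/mol to -4.2 kcal/mol holds four of five; this step's own correction lies inside that range. The finer rule puts the reaction energy with zero-point energy of a further step of the class at its electronic reaction energy less 4.5 kcal/mol, margin 0.5 kcal/mol, that range's farthest reach from its median; it is the correction's spread that the margin measures: how accurate the reaction energy is at this level is another matter. For this step the coarser estimate is -2.9 kcal/mol, the computed value -3.6 kcal/mol: 0.7 kcal/mol away, inside the coarser rule's margin of 1.4 kcal/mol. With the class's median, 0.9 kcal/mol less 4.5 kcal/mol, the estimate for this step, -3.6 kcal/mol, meets the computed value to the tenth; of the two the class's rule lands nearer.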